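Question: for the step `C1O[C@H:4]2C[C@H:2]2[O:5]1>>C1O[CH2:4]C[C-:2]=[O+:5]1`, how high is the barrier at each level applied to the same set of optimised structures, and how does each number stand against that of the geometry's own level?

The bond C4-H2 forms, while C2-H2 breaks and C4-C2 breaks. The reactant `C1O[C@H:4]2C[C@H:2]2[O:5]1` is drawn as a three-membered carbon ring fused to a ring that holds two oxygen atoms. C2 and C4 are the two carbon atoms shared by both rings, each carries one oxygen, and H2 stands on C2. In the product `[C-:2]1=[O+:5]CO[CH2:4]C1` the small ring is gone. The former H2 stands on C4, which is now a methylene carbon. C2 has no hydrogen and is drawn with a negative formal charge, joined by a double bond to O5, which is drawn with a positive formal charge. A hydrogen thus passes between two neighbouring carbon atoms while the bond that joins them is given up. At the saddle point, three of the four named atoms form a ring, and a bond that changes lies outside that ring.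

The saddle point and the minima on both sides of it were optimised at B3LYP-D3(BJ)/def2-SVP. Every other level is a single point on those structures. What is open is this: what does each level give for the barrier, and what for the reaction energy? By how much does each number differ from that of the geometry's own level?

A convention comes ahead of the energies: barriers are counted from the minimum at the reactant end of the path; unless something else is named they are given in electronic energy, in the gas phase, at B3LYP-D3(BJ)/def2-SVP.

As for the barriers, on the geometries optimised at B3LYP-D3(BJ)/def2-SVP, the saddle point's and those of the minima on both sides, the barrier in electronic energy above the minimum at the reactant end of the path in the gas phase comes to 59.0 kcal/mol at B3LYP-D3(BJ)/def2-SVP, 59.6 kcal/mol at B3LYP/def2-SVP, 60.2 kcal/mol at M06-2X/def2-TZVP and 58.2 kcal/mol at ωB97M-V/def2-TZVP.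

The reaction energies come next, in the same order of levels. The geometry's own level yields a reaction energy in electronic energy between the minima at the two ends of the path at B3LYP-D3(BJ)/def2-SVP in the gas phase that comes to 30.2 kcal/mol. Leaving out the dispersion term results in a reaction energy in electronic energy between the minima at the two ends of the path at B3LYP/def2-SVP//B3LYP-D3(BJ)/def2-SVP in the gas phase that comes to 30.5 kcal/mol. The third level has a reaction energy in electronic energy between the minima at the two ends of the path at M06-2X/def2-TZVP//B3LYP-D3(BJ)/def2-SVP in the gas phase that comes to 33.5 kcal/mol. The fourth level has a reaction energy in electronic energy between the minima at the two ends of the path at ωB97M-V/def2-TZVP//B3LYP-D3(BJ)/def2-SVP in the gas phase that comes to 30.4 kcal/mol.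

Now the shifts of the barrier against the geometry's own level. On the dispersion term, at B3LYP-D3(BJ)/def2-SVP, in electronic energy, the D3(BJ) dispersion term moves the barrier, counted from the minimum at the reactant end of the path, by 0.6 kcal/mol, which counts as about the same. For the third level, in electronic energy in the gas phase, the change from B3LYP-D3(BJ)/def2-SVP to M06-2X/def2-TZVP//B3LYP-D3(BJ)/def2-SVP raises the barrier, counted from the minimum at the reactant end of the path, by 1.3 kcal/mol. For the fourth level, in electronic energy in the gas phase, the change from B3LYP-D3(BJ)/def2-SVP to ωB97M-V/def2-TZVP//B3LYP-D3(BJ)/def2-SVP moves the barrier, counted from the minimum at the reactant end of the path, by 0.8 kcal/mol, which counts as about the same.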